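`C/[CH:8]=[CH:2]/[CH:9]=[CH2:1].C1CC1[CH:3]=[O:6]>>C[C@H:8]1[CH:2]=[CH:9][CH2:1][C@@H:3](C2CC2)[O:6]1`

`[CH2:1]=[CH:9][CH:2]=[CH2:8].C1CC1[CH:3]=[O:6]>>C1CC1[C@@H:3]1[CH2:1][CH:9]=[CH:2][CH2:8][O:6]1`

Read from left to right, both reactions drawn here are of one class: each is a hetero-Diels-Alder reaction of a diene with a heterodienophile.

Same in both: the methyl member and the hydrogen member each use cyclopropanecarbaldehyde as the heterodienophile, with its carbon-oxygen double bond C3-O6 and a cyclopropyl ring on C3. That ring takes no part in the bond changes as drawn. The other partner in each is a diene with the four-carbon chain C1, C9, C2, C8, drawn with double bonds C1-C9 and C2-C8. C1 is a methylene end in both members. Two bonds form, C1-C3 and C8-O6, and no bond breaks outright. C3-O6, C1-C9 and C2-C8 each drop to a single bond, and C9-C2 rises to a double bond.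

The one changed group is the substituent on C8, an atom that gains a bond. In the hydrogen member the diene is butadiene and C8 is a second methylene end. In the methyl member the diene is pentadiene and C8 carries a methyl group directly.

Each product is a dihydropyran: a six-membered ring of O6, C3, C1, C9, C2 and C8, with cyclopropyl on C3. The methyl member's product also keeps its methyl group on C8, right beside the ring oxygen.

At 1.0 kcal/mol or less a gap counts as too close to call; every barrier below is computed at B3LYP-D3(BJ)/def2-SVP in the gas phase; no structure is optimised anew for the other kind of energy: geometries and harmonic frequencies are those of B3LYP-D3(BJ)/def2-SVP; either member's barrier starts from the separated molecules; a free energy here means 298.15 K and an ideal gas at 1 atm for every molecule; from two separated molecules a barrier in free energy also counts the free motion that is lost when the two move as one at the saddle point, which the electronic energy leaves out. In electronic energy, the methyl member has a barrier of 21.6 kcal/mol and the hydrogen member one of 24.4 kcal/mol: the two lie 2.8 kcal/mol apart, and the methyl member has the lower barrier. For the methyl member the barrier in free energy is 36.5 kcal/mol, for the hydrogen member it is 39.0 kcal/mol; the gap is 2.5 kcal/mol, and the lower barrier is the methyl member's. The change from electronic energy to free energy moves the methyl member's barrier by +14.9 kcal/mol and the hydrogen member's by +14.6 kcal/mol; taken as the hydrogen member's barrier less the methyl member's, the gap is +2.8 kcal/mol in electronic energy and +2.5 kcal/mol in free energy, a move of 0.3 kcal/mol. Among 509 counted pairs that 516 reactions of the class form, by size, the median move is 15.2 kcal/mol for a barrier and 0.4 kcal/mol for a gap, and eight gaps of ten move by 0.7 kcal/mol or less; of the 357 pairs whose gap is called in electronic energy, the order is kept in free energy by 325, turned round by none and too close to call for 32; this pair is one of those counted. For a further pair of this class, the gap in free energy is estimated as the gap in electronic energy, plus or minus 0.7 kcal/mol in eight cases of ten; a single barrier is another matter: its median move, 15.2 kcal/mol, is at least twice the gap's, 0.4 kcal/mol; the 0.7 kcal/mol comes from the spread of the gaps' moves and holds nothing of the error of the harmonic treatment. With 0.3 kcal/mol, the move of this pair's gap lies within the 0.7 kcal/mol that eight of ten keep; the pair's order holds: the methyl member has the lower barrier in electronic energy and in free energy.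

How often such an estimate holds was counted on some computed cases of the class; for further cases it may hold less often.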